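Look at the two molecules as drawn before anything else. In `O[C:4](=[CH2:9])[NH2:8]`, the carbon C4 carries a hydroxy group, an amino group whose nitrogen is N8, and a double bond to the methylene carbon C9. One of the hydrogens on N8 is H8. In `C[N:7]=[CH2:1]`, the nitrogen N7 bears a methyl group and is doubly bonded to the methylene carbon C1. The product is `[H]/[N:8]=[C:4](/O)[CH2:9][N:7](C)[CH3:1]`.

Which bonds must change? C9-N7 forms. C1-H8 forms. N8-H8 breaks. In the drawn structures C9-C4 drops to a single bond, C4-N8 rises to a double bond, and C1-N7 drops to a single bond. Count the reacting atoms and you find six of them in a ring: C9, C4, N8, H8, C1 and N7.

What would one expect from these structures alone? The forecaster reasoned that a six-membered cyclic array should pass through a single transition state with no intermediate. The forecaster argued that the hydroxy and amino groups would make C9 the nucleophilic end. It reasoned that in the other partner C1 would be the electrophilic site and that N7 would carry the lone pair. To the forecaster the pairing of atoms was therefore a mismatch, so it expected a barrier above that of a well-matched case of this type. On the sequence, the forecaster thought that the bond between the heavy atoms would change before the bond from N8 to its hydrogen gave way. The forecaster judged the product to be a less stabilised tautomer, so the transition state should come late.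

Now walk the path with me. A word on conventions: what follows is electronic energy at B3LYP-D3(BJ)/def2-SVP in the gas phase wherever nothing else is named, with each barrier counted from the complex of the two partners. Also, the charges are IAO charges and the bond orders are of Wiberg's kind, in the IAO basis.

Where do the atoms stand at the reactant end of the stretch? Keep your eye on H8 and on the gap from C9 to N7: 1% into the stretch of the path in which the bonds change, the electronic energy at B3LYP-D3(BJ)/def2-SVP in the gas phase stands at 28.6 kcal/mol above the complex of the two partners; C1-H8 is 1.92 Å long (bond order 0.06), C9-N7 is 2.33 Å long (0.10), N8-H8 is 1.05 Å long (0.84).

How high is the top? The calculation gives a barrier of 45.2 kcal/mol in electronic energy above the complex of the two partners at B3LYP-D3(BJ)/def2-SVP in the gas phase. Beside it, on the same geometry, stands a barrier of 50.7 kcal/mol in electronic energy above the complex of the two partners at ωB97M-V/def2-TZVP//B3LYP-D3(BJ)/def2-SVP in the gas phase. On the height: the blind forecast of 38.0 kcal/mol for the barrier in electronic energy above the complex of the two partners at B3LYP-D3(BJ)/def2-SVP in the gas phase came out 7.2 kcal/mol too low.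

Where on the path does that top lie? As the calculation has it, the transition state lies at 36% of the stretch of the path in which the bonds change. On the position: the blind forecast that the transition state would be late does not hold: judged by how far the bond changes have come, the transition state is central.

Do the three bonds go one by one? On the sequence: the forecast that C9-N7 would change before N8-H8 along the path stays open: the calculation does not settle it.

Next, look toward the product end and ask where H8 has settled and what remains of the gap between the two heavy atoms: 76% into the stretch of the path in which the bonds change, the electronic energy at B3LYP-D3(BJ)/def2-SVP in the gas phase stands at 21.3 kcal/mol above the complex of the two partners; C1-H8 is 1.11 Å long (bond order 0.87), C9-N7 is 1.85 Å long (0.83), N8-H8 is 1.78 Å long (0.07).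

And the number of stages? On the shape of the path: the blind forecast that the path would run in one stage holds: the path runs in one stage.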